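Begin with me at the reactant end of the path, and keep the reaction as drawn in front of you: `COc1ccc([S@:4](=O)[O:1][C:3](C)(C)[C:6]#[CH:7])cc1>>COc1ccc([S@@:4](=O)([CH:7]=[C:6]=[C:3](C)C)=[O:1])cc1`. The step drawn here, read from left to right, is a [2,3] rearrangement of a propargyl sulfinate to an allenyl sulfone.

Take the left side. S4 carries the benzene ring with its methoxy group, one oxygen drawn double, and O1. O1 leads on to C3, a carbon that holds two methyl groups and C6. C6 and C7 share a triple bond, and C7 is the terminal carbon with its hydrogen.

Now the right side. S4 still carries the ring, but it now holds two oxygens drawn double, and it is bonded to C7. C7, C6 and C3 make a chain joined by two double bonds, and both methyl groups stay on C3.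

Compare the two sides and you can name the changes yourself. C7-S4 forms and C3-O1 breaks. As drawn, C6-C3 rises to a double bond and O1-S4 rises to a double bond. C7-C6 is triple on the left and double on the right. At the transition state the reacting atoms form a ring of five atoms: S4, O1, C3, C6 and C7.

For the energies, the level is B3LYP-D3(BJ)/def2-SVP in the gas phase and the energies are given in electronic energy, unless something else is named; a barrier is counted from the minimum at the reactant end of the path. For the bonds, by bond order is meant the Wiberg bond order in the IAO basis.

Keep your eye on C7-S4 and C3-O1 as we walk along the path: 3% into the stretch of the path in which the bonds change, the electronic energy at B3LYP-D3(BJ)/def2-SVP in the gas phase stands at 17.6 kcal/mol above the minimum at the reactant end of the path; C7-S4 is 2.61 Å long (bond order 0.06), C3-O1 is 1.48 Å long (0.87).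

How high is the climb? The calculation finds a 29.7 kcal/mol barrier in electronic energy above the minimum at the reactant end of the path at B3LYP-D3(BJ)/def2-SVP in the gas phase. Beside it stands a 26.4 kcal/mol barrier in electronic energy above the minimum at the reactant end of the path at ωB97M-V/def2-TZVP//B3LYP-D3(BJ)/def2-SVP in the gas phase.

Where does the transition state lie? The transition state lies at 47% of the stretch of the path in which the bonds change.

And is that transition state early, central or late? Judged by how far the bond changes have come at the transition state, 47% on average (under 40% early, over 60% late), the transition state is central; the per cent of the stretch says where it lies on the way, which is another measure.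

What do C7-S4 and C3-O1 look like at that summit? 47% into the stretch of the path in which the bonds change, the electronic energy at B3LYP-D3(BJ)/def2-SVP in the gas phase stands at 29.7 kcal/mol above the minimum at the reactant end of the path; C7-S4 is 2.03 Å long (bond order 0.52), C3-O1 is 1.62 Å long (0.67).

Which of the two has come further there? C7-S4 is further along than C3-O1 at the transition state.

Now you can ask about the whole stretch: do C7-S4 and C3-O1 change together or one after the other? Along the path C7-S4 changes before C3-O1. In the calculation, C7-S4 is half changed at 37% of the stretch of the path in which the bonds change, and C3-O1 is half changed at 62% of that stretch. Along the path the bonds change in one stage.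

Go on past the summit and look once more at C7-S4 and C3-O1: 98% into the stretch of the path in which the bonds change, the electronic energy at B3LYP-D3(BJ)/def2-SVP in the gas phase stands at 13.7 kcal/mol above the minimum at the reactant end of the path; C7-S4 is 1.85 Å long (bond order 0.71), C3-O1 is 2.33 Å long (0.07). The point at 98% of that stretch is not the path's end: its energy stands 16.0 kcal/mol above the minimum at the product end of the path. For the step as a whole, the calculation gives a reaction energy of -2.3 kcal/mol in electronic energy between the minima at the two ends of the path at B3LYP-D3(BJ)/def2-SVP in the gas phase. Oxidised sulfur needs a larger basis than def2-SVP. B3LYP-D3(BJ)/def2-SVP puts this step's reaction energy too high: on the same geometries ωB97M-V/def2-TZVP gives -14.0 kcal/mol.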